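The one bond to be made in `CC/[C:2]([CH:3]=[CH2:9])=[CH:6]/[C:5](C)=[C:7]=O>>CC[C:2]1=[CH:3][CH2:9][C:7](=O)[C:5](C)=[CH:6]1` is C7-C9, and no bond has to break. The step drawn here, read from left to right, is a six-electron ring closure of a dienylketene to a cyclohexa-2,4-dienone. C7 is the central carbon of the ketene group: it carries the oxygen and a double bond to C5, which bears a methyl group. C9 is the methylene end of the vinyl group on C2, and C2 also carries an ethyl group. C6, with its one hydrogen, links C2 and C5. Setting the two drawings side by side shows how the double bonds have to shift along the chain. C3-C9 drops to a single bond, C6-C2 drops to a single bond and C7-C5 drops to a single bond, while C2-C3 rises to a double bond and C5-C6 rises to a double bond. The carbon-oxygen bond stays drawn double, and the product carries a six-membered ring.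

Charges are IAO charges and bond orders are Wiberg bond orders in the IAO basis, at B3LYP-D3(BJ)/def2-SVP. What charges do the two carbons that meet carry, and how do they stand once the ends approach? The reactant shows C7 with a charge of 0.43 e at the reactant end of the path and C9 with a charge of -0.29 e. The calculation then has C7 with a charge of 0.38 e at the transition state and C9 with a charge of -0.32 e.

How close are the two ends at the transition state, and how far has each bond come? The optimised structure has a C7-C9 distance of 2.23 Å, and the path ends with a C7-C9 distance of 1.53 Å at the product end of the path. The forming bond carries a bond order of 0.27 for C7-C9 at the transition state, and C7-C9 stands at 26% of its change in bond order. The three bonds drawn double in the reactant stand at a bond order of 1.63 for C3-C9, a bond order of 1.55 for C6-C2 and a bond order of 1.45 for C7-C5. The other two bonds of the chain stand at a bond order of 1.22 for C2-C3 and a bond order of 1.25 for C5-C6. The transition state is early, and the path has a single stage.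

How high is the barrier, and where does the step end? Unless something else is named, an energy here is an electronic energy at PBE0-D3(BJ)/def2-TZVP on geometries from B3LYP-D3(BJ)/def2-SVP in the gas phase, and a barrier is counted from the minimum at the reactant end of the path. For the climb to the transition state, the calculation gives a barrier in electronic energy above the minimum at the reactant end of the path at PBE0-D3(BJ)/def2-TZVP//B3LYP-D3(BJ)/def2-SVP in the gas phase that comes to 6.3 kcal/mol. How does that figure depend on the functional and the basis set? With the saddle point and the minima on both sides kept as optimised at B3LYP-D3(BJ)/def2-SVP, the barrier in electronic energy above the minimum at the reactant end of the path in the gas phase comes to 6.5 kcal/mol at B3LYP-D3(BJ)/def2-SVP, 6.2 kcal/mol at B3LYP-D3(BJ)/6-31G(d), 7.5 kcal/mol at B3LYP-D3(BJ)/def2-TZVP, 10.5 kcal/mol at M06-2X/def2-TZVP and 6.3 kcal/mol at PBE0-D3(BJ)/def2-TZVP. And a continuum medium? Going from the gas phase to the SMD (solvation model based on density) continuum model of toluene at B3LYP-D3(BJ)/def2-SVP, in electronic energy, moves the barrier, counted from the reactant at its lowest located minimum, by 0.6 kcal/mol, which counts as about the same. For the other medium, going from the gas phase to the SMD (solvation model based on density) continuum model of acetonitrile at B3LYP-D3(BJ)/def2-SVP, in electronic energy, moves the barrier, counted from the reactant at its lowest located minimum, by 0.7 kcal/mol, which counts as about the same. The step closes with a reaction energy in electronic energy between the minima at the two ends of the path at PBE0-D3(BJ)/def2-TZVP//B3LYP-D3(BJ)/def2-SVP in the gas phase that comes to -36.8 kcal/mol.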